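In `C[Se:7]C1CCC1.C[C:8](=[O:2])[O:9][OH:4]>>C[Se@@:7](C1CCC1)=[O:4].C[C:8]([OH:2])=[O:9]`, which of the two bonds at O4 gives way first, and does H4 leave with it? The step drawn here, read from left to right, is an oxidation of a selenide to the selenoxide by a peracid. Partner A is `C[Se:7]C1CCC1`, which bears Se7, and partner B is `C[C:8](=[O:2])[O:9][OH:4]`, which bears O2, H4, O4, C8 and O9.

Start with what the structures show. Partner A holds one ring, of four carbon atoms, and one methyl group. Both are attached to Se7, which has no bond to oxygen yet. In partner B, O4 is bonded to O9 and H4, O9 to C8, and C8 also carries O2 and a methyl group. Going across the arrow, two bonds form, Se7-O4 and H4-O2, and two break, O4-H4 and O4-O9. O9-C8 gains double-bond character and C8-O2 drops to a single bond. O4 therefore ends on Se7 and H4 ends on O2.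

What remains open is how these changes are shared out at the saddle point. The optimised structure has lengths of 2.39 Å for Se7-O4 and 1.76 Å for H4-O2 and 0.99 Å for O4-H4 and 1.73 Å for O4-O9 at the transition state and a single imaginary frequency of 281i cm-1. The reactant end of the path has an O4-H4 distance of 1.00 Å at the reactant end of the path and an O4-O9 distance of 1.43 Å. Of the stretching of the four forming and breaking bonds in the imaginary mode, O4-O9 makes up 49%.

The charges are IAO charges and the bond orders are of Wiberg's kind, in the IAO basis, at B3LYP-D3(BJ)/def2-SVP. How far has each bond come? At the heavy atoms, O4-O9 has made 37% of its change in bond order at the transition state, and Se7-O4 has made 27% of its change in bond order. At the hydrogen, H4-O2 has made 15% of its change in bond order, and O4-H4 has made -1% of its change in bond order. Which bond moves in what order? As for the sequence, along the path O4-O9 changes before O4-H4, and along the path H4-O2 and O4-H4 change together. Is there any pause along the way, and where does the saddle point lie? Along the path the bonds change in one stage, and the saddle point is early.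

Which partner supplies the electrons? Of the two orbital pairings, the gap from the HOMO of partner B to the LUMO of partner A at B3LYP-D3(BJ)/def2-SVP, 8.2 eV, is larger than the gap from the HOMO of partner A to the LUMO of partner B at B3LYP-D3(BJ)/def2-SVP, 5.2 eV. In the charges, partner A has given up 0.34 e of charge at the transition state, and partner B has taken up 0.34 e of charge at the transition state.

What does it cost to bend each partner into shape? Unless the sentence names something else, read every energy as electronic energy at ωB97M-V/def2-TZVP on geometries from B3LYP-D3(BJ)/def2-SVP in the gas phase and every barrier as measured from the separated molecules. The electronic distortion energy of partner B at B3LYP-D3(BJ)/def2-SVP in the gas phase, 17.0 kcal/mol, is larger than that of partner A, 1.3 kcal/mol. Set against that is an electronic interaction energy of -18.8 kcal/mol between the two distorted partners at the transition state at B3LYP-D3(BJ)/def2-SVP in the gas phase.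

How high is the barrier, then? The calculation gives an 11.1 kcal/mol barrier in electronic energy above the separated molecules at ωB97M-V/def2-TZVP//B3LYP-D3(BJ)/def2-SVP in the gas phase. Where does the step end? It comes out at a reaction energy of -32.2 kcal/mol in electronic energy between the separate, relaxed molecules of the two sides at ωB97M-V/def2-TZVP//B3LYP-D3(BJ)/def2-SVP in the gas phase.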